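What exactly is the barrier of the step `[C@H]12CC[C@@H](C2)C2C(=O)c3c4c(n(c(n(C(C)C)c4=O)=O)C(C)C)[n:1]cc3C(=O)C=21.C[CH2:4][Br:5]>>O=c1n(c(=O)c2c([n+:1](cc3c2C(=O)C2=C([C@@H]4CC[C@H]2C4)C3=O)[CH2:4]C)n1C(C)C)C(C)C.[Br-:5]`, when several numbers get quoted for one saddle point?

Take the bonds in hand: N1-C4 forms and C4-Br5 breaks. N1 is the ring nitrogen of the substrate, and C4 is the methylene carbon of the bromoethane, bonded to Br5. In the product, N1 carries the ethyl group and a formal positive charge, and Br5 stands alone as bromide.

As drawn, the step is a halide displacement at carbon by the ring nitrogen of a pyridine-type heteroarene.

Two neutral molecules stand on the left and two ions on the right. How high is the saddle point between these two sides? In which kind of energy is that height quoted? From which zero is it counted?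

Barriers start from the separated molecules, as gas-phase electronic energy, except where stated. OrbMol v2 (a neural network potential) produced energies and coordinates. For this saddle point the calculation returns a barrier that comes to 40.0 kcal/mol in electronic energy above the separated molecules. One starting conformer lies behind the barrier.

Now let us change the kind of energy. Treating low modes after Grimme means that each vibration's entropy lies between that of a harmonic oscillator and that of a free rotor, the softer the vibration the closer to the rotor, while zero-point energy and enthalpy stay harmonic. Taken that way, the same saddle point has a barrier that comes to 53.8 kcal/mol in free energy (1 atm, 298 K, low modes treated after Grimme) above the isolated molecules. Put as a shift, on the scale of free energy, the barrier from the isolated molecules lies 13.8 kcal/mol above its value in electronic energy.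

Next, the zero. The isolated molecules are one choice, and the two partners held together as a single minimum are another. With that second zero, the saddle point has a barrier that comes to 43.9 kcal/mol in electronic energy above the complex of both partners. The electronic barrier is 3.9 kcal/mol higher from the two partners' complex than from the isolated molecules. The second zero, taken in free energy, gives a barrier that comes to 45.3 kcal/mol in free energy above the partners' complex. The potential was trained to match ωB97M-V/def2-TZVPD.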